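Let us start with what is drawn. The reactant is `CCc1c[c:9]([O:2][CH2:7][CH:4]=[CH2:1])[cH:8][cH:10][cH:11]1`, a benzene ring that carries an allyloxy group on C9 and an ethyl group two ring positions along, on the side turned from C8. C8 is the ring carbon next to C9 and bears only a hydrogen. O2 links C9 to the methylene C7, C7 is joined to C4, and C4 is double-bonded to the terminal C1. The product is `CCC1=C[C:9](=[O:2])[C@@H:8]([CH2:1][CH:4]=[CH2:7])[CH:10]=[CH:11]1`. Reading one against the other, C8-C1 forms and O2-C7 breaks. C9-O2 rises to a double bond, C7-C4 rises to a double bond, and C4-C1 drops to a single bond. O2, C9, C8, C1, C4 and C7 make up the six-membered ring of the transition state, and here that ring is a boat. C8-C10 and C10-C11 lie outside it and shift as the ring gives up its benzene pattern.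

What would one expect from the drawing alone? The forecaster reasoned that this is a single sigmatropic shift with one transition state and no intermediate, so the path should run in one stage. It reasoned that the oxygen lone pair and the ring would stabilise an allyl-like fragment, so O2-C7 should change before C8-C1. The forecaster argued that the driving force should be weak since the benzene pattern is given up in this step, and that the transition state should therefore be late. For the barrier it expected a value raised both by that loss and by a penalty for the boat, and the distant ethyl group was thought to matter hardly at all.

Now we walk the path. Two conventions go on the board: by bond order is meant the Wiberg bond order in the IAO basis, and what follows is electronic energy at B3LYP-D3(BJ)/def2-SVP in the gas phase wherever nothing else is named, with each barrier counted from the minimum at the reactant end of the path. We look at the two ends of the allyl unit, C1 facing C8 and C7 on O2. In the calculation, 4% into the stretch of the path in which the bonds change, the electronic energy at B3LYP-D3(BJ)/def2-SVP in the gas phase stands at 16.8 kcal/mol above the minimum at the reactant end of the path; C8-C1 is 2.68 Å long (bond order 0.03), O2-C7 is 1.54 Å long (0.85).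

How do the two bonds share the stretch between here and the product end? O2-C7 is half changed at 36% of the stretch of the path in which the bonds change, and C8-C1 is half changed at 64% of that stretch. On the sequence, then, the blind forecast that O2-C7 would change before C8-C1 along the path holds: along the path C8-C1 lags behind O2-C7. As for the number of stages, the forecast that the path would run in one stage holds: along the path the bonds change in one stage.

Where on this stretch is the top? The computed path says that the transition state comes at 54% of the stretch of the path in which the bonds change. The blind forecast that the transition state would be late does not hold: judged by how far the bond changes have come, the transition state is central.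

How high is it? The saddle point stands for a barrier in electronic energy above the minimum at the reactant end of the path at B3LYP-D3(BJ)/def2-SVP in the gas phase that comes to 37.3 kcal/mol. A single-point energy on the same geometry yields a barrier in electronic energy above the minimum at the reactant end of the path at ωB97M-V/def2-TZVP//B3LYP-D3(BJ)/def2-SVP in the gas phase that comes to 44.2 kcal/mol. Regarding the height, the blind forecast of 37.0 kcal/mol for the barrier in electronic energy above the minimum at the reactant end of the path at B3LYP-D3(BJ)/def2-SVP in the gas phase lies 0.3 kcal/mol under the calculated value and counts as a hit.

Past the top, we watch the same two contacts again, C1 against C8 and C7 against O2: 77% into the stretch of the path in which the bonds change, the electronic energy at B3LYP-D3(BJ)/def2-SVP in the gas phase stands at 32.5 kcal/mol above the minimum at the reactant end of the path; C8-C1 is 1.97 Å long (bond order 0.66), O2-C7 is 2.40 Å long (0.08).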